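`C[C:8](C)=[O+:4][O-:1].[OH2:5]>>C[C:8](C)([O:4][OH:1])[OH:5]`

`CCOC[C:8](COCC)=[O+:4][O-:1].[OH2:5]>>CCOC[C:8](COCC)([O:4][OH:1])[OH:5]`

The pair shown is made of two reactions of a single class: from left to right as drawn, an addition of the O-H bond of a single water or alcohol molecule across a carbonyl oxide, computed in the gas phase each time.

Same in both reactions: the reacting atoms and their labels, so I only need to write this out once. On the left-hand side stand two separate molecules: a carbonyl oxide, with C8 doubly bonded to O4, a formal positive charge on O4 and a formal negative charge on O1, and one water molecule, with O5 bonded to H5. On the right-hand side stands a single uncharged molecule. C8 there carries a hydroxyl group through O5 and a chain of O4, O1 and H5. Two bonds form, C8-O5 and O1-H5, and one breaks, O5-H5. C8-O4 drops to a single bond, and the formal charges on O4 and O1 are gone.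

Now the one change of group. The hydrogen member has a methyl group on each side of C8. In the ethoxy member, one hydrogen on each of those two carbons is replaced by an ethoxy group, so the change occurs twice in the molecule. Each ethoxy group sits on a carbon next to C8, on the left-hand side and on the right-hand side alike.

Structures are not part of the comparison: reactants and products are those of B3LYP-D3(BJ)/def2-SVP, and so are the harmonic frequencies; lower means further towards the negative; at 1.0 kcal/mol or less apart, two reaction energies are too close to call; both reaction energies are defined alike: the difference between the separate, relaxed molecules of the two sides, with the left-hand side subtracted; the reaction energies compared come from the single level B3LYP-D3(BJ)/def2-SVP, for the gas phase; each free energy is that of ideal gases at 1 atm and 298.15 K; where two molecules become one, the free motion of two is traded for vibration in one, and the entropy so lost puts the reaction energy in free energy above the electronic one.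

In electronic energy the reaction energy of the hydrogen member is -44.1 kcal/mol and that of the ethoxy member -51.2 kcal/mol; the ethoxy member's reaction energy is the lower of the two, by 7.1 kcal/mol.

For the reaction energy in free energy the calculation returns -29.1 kcal/mol for the hydrogen member and -34.3 kcal/mol for the ethoxy member; the two differ by 5.2 kcal/mol, with the ethoxy member the lower.

The difference, the ethoxy member's reaction energy less the hydrogen member's, is what a formal exchange would cost or give: the ethoxy member's reaction forwards together with the hydrogen member's backwards.

Between electronic energy and free energy the shifts in reaction energy are +15.0 kcal/mol for the hydrogen member, +16.9 kcal/mol for the ethoxy member; the difference was -7.1 kcal/mol and becomes -5.2 kcal/mol: a change of 1.9 kcal/mol.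

For this class the count runs over 132 pairs, which draw on 95 reactions: this change of the kind of energy shifts a reaction energy by 15.4 kcal/mol and the difference within a pair by 0.7 kcal/mol, median sizes; in eight pairs out of ten the difference changes by at most 1.6 kcal/mol; ranking is possible in electronic energy for 87 pairs: in free energy the ranking comes out the same in 79, opposite in 1, too close to call in 7; this pair is part of that count.

If the pair is a new one of this class, the difference in electronic energy serves as the estimate in free energy, to within 1.6 kcal/mol eight times out of ten; the lower member stays the lower in 79 of 87 pairs that can be ranked; one reaction energy alone shifts by 15.4 kcal/mol in the median, at least double the 0.7 kcal/mol of a difference; what is measured is the change of the kind of energy, not the error of the harmonic treatment.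

The rule, applied to this pair, misses by 1.9 kcal/mol, outside the 1.6 kcal/mol allowed; the ranking is the same both times: the ethoxy member lies lower in electronic energy and in free energy.

How often such an estimate holds was counted on some computed cases of the class; for further cases it may hold less often.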